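`Clc1ccc([NH2+:5][BH3-:1])cc1.O=[C:6]=[O:7]`

I start with the drawing and nothing else. N5 carries a benzene ring with a chlorine on the carbon opposite, and it also carries H5 and a second hydrogen. N5 is drawn with a plus charge. Its neighbour B1 is drawn with a minus charge and holds H1 plus two further hydrogens. The other molecule is carbon dioxide: C6 in the middle, O7 on one side, a second oxygen on the other. Neither oxygen holds a hydrogen. I write the reaction down with its labels.

`Clc1ccc([NH2+:5][BH3-:1])cc1.O=[C:6]=[O:7]>>Clc1ccc([NH:5][BH2:1])cc1.O=[CH:6][OH:7]`

As drawn, from left to right, this step is a transfer of two hydrogens from an amine borane to carbon dioxide.

I take each side in turn. H1 sits on B1 on the left and on C6 on the right. H5 sits on N5 on the left and on O7 on the right. So two bonds form, H5-O7 and H1-C6. Two bonds break, H5-N5 and B1-H1. C6-O7 drops to a single bond. B1 and N5 each give up one hydrogen, and C6 and O7 each take one. On the right, N5 keeps one hydrogen and B1 keeps two. The plus and minus charges drawn on N5 and B1 are gone there. The ring and the chlorine stand as drawn on both sides.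

I need two conventions in place. What follows is electronic energy at B3LYP-D3(BJ)/def2-SVP in the gas phase wherever nothing else is named, with each barrier counted from the complex of the two partners. Also, bond orders are Wiberg bond orders in the IAO basis.

Now I follow the path from the reactant end. The atoms to watch are H1 and H5. 4% into the stretch of the path in which the bonds change, the electronic energy at B3LYP-D3(BJ)/def2-SVP in the gas phase stands at 8.6 kcal/mol above the complex of the two partners; H5-O7 is 1.73 Å long (bond order 0.07), H1-C6 is 1.97 Å long (0.05), H5-N5 is 1.03 Å long (0.81), B1-H1 is 1.22 Å long (0.92).

I move on along the path, with H1 and H5 still in view. Where does the transition state lie? The transition state comes at 43% of the stretch of the path in which the bonds change. How high is it? The calculation gives a 21.6 kcal/mol barrier in electronic energy above the complex of the two partners at B3LYP-D3(BJ)/def2-SVP in the gas phase. Beside it stands a 27.2 kcal/mol barrier in electronic energy above the complex of the two partners at ωB97M-V/def2-TZVP//B3LYP-D3(BJ)/def2-SVP in the gas phase.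

How far have the four changing bonds moved at that point? The four forming and breaking bonds have made 52% of their change in bond order at the transition state, on average: by that measure (under 40% early, over 60% late) it is central; where it lies on the way, in per cent of the stretch, is another measure. How do the two bonds at H1 compare there? B1-H1 and H1-C6 are about equally far along at the transition state. And the two bonds at H5? At the transition state, H5-N5 and H5-O7 are about equally far along. Along the path the bonds change in one stage.

Now I turn to H5-O7 and H1-C6, the two new bonds. 96% into the stretch of the path in which the bonds change, the electronic energy at B3LYP-D3(BJ)/def2-SVP in the gas phase stands at 5.7 kcal/mol above the complex of the two partners; H5-O7 is 0.98 Å long (bond order 0.79), H1-C6 is 1.12 Å long (0.85), H5-N5 is 1.93 Å long (0.06), B1-H1 is 2.00 Å long (0.06).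

The point at 96% of that stretch is not the path's end: its energy stands 6.4 kcal/mol above the minimum at the product end of the path. The step has a -0.7 kcal/mol reaction energy in electronic energy between the minima at the two ends of the path at B3LYP-D3(BJ)/def2-SVP in the gas phase.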